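The bonds to make and break are all in the drawing: `[CH:7]#[N+:9][NH-:3].CC(=O)N(C)[CH:1]=[CH2:5]>>CC(=O)N(C)[C@H:1]1[NH:3][N:9]=[CH:7][CH2:5]1`. As drawn, from left to right, this step is a 1,3-dipolar cycloaddition of a nitrile imine to an alkene. C7-C5 and N3-C1 are the two new bonds on the product side, and no pair of atoms bonded on the left comes apart on the right. The left side has two molecules. One is a chain of three heavy atoms, C7, N9 and N3: C7 has one hydrogen and a triple bond to N9, N9 has a formal positive charge, and N3 has one hydrogen and a formal negative charge. The other is an alkene with two hydrogens on its end carbon C5; its other carbon, C1, has one hydrogen and an amide nitrogen, which in turn bears a methyl group and an acetyl group. The right side is one neutral molecule, a five-membered ring running C1, N3, N9, C7, C5, with the two nitrogens next to each other. C5-C1 drops to a single bond, and C7-N9, triple on the left, is a double bond in the ring. The formal charges on N9 and N3 are gone. C1 is a stereocentre in the product, drawn as one configuration. Reaction energies are differences between the separate, relaxed molecules of the two sides; one set of geometries, optimised at B3LYP-D3(BJ)/def2-SVP, serves both levels; electronic energies in the gas phase are used throughout. At B3LYP-D3(BJ)/def2-SVP this step's reaction energy is -60.0 kcal/mol; at B3LYP-D3(BJ)/def2-TZVP it is -53.6 kcal/mol; that is a shift of +6.4 kcal/mol. Among the 323 steps counted for this class, the same change of level shifts the reaction energy by +6.8 kcal/mol in the median, by +5.8 kcal/mol to +9.1 kcal/mol in eight of ten; this step, one of those counted, lies inside that span. With a further step of this class in hand, the reaction energy at B3LYP-D3(BJ)/def2-TZVP is estimated as the one at B3LYP-D3(BJ)/def2-SVP plus 6.8 kcal/mol, allowing 2.3 kcal/mol (how far the span above reaches from its median); such a margin covers the move from one level to the other and says nothing of the error left at the second. For this step the rule yields -60.0 kcal/mol plus 6.8 kcal/mol, that is -53.2 kcal/mol; at B3LYP-D3(BJ)/def2-TZVP the calculation gives -53.6 kcal/mol, a gap of 0.4 kcal/mol, inside the margin. B3LYP-D3(BJ)/def2-TZVP puts this step's reaction energy too high: on the same geometries ωB97M-V/def2-TZVP gives -65.3 kcal/mol.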